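`[H]/N=[C:9](\[O:5]C)[C:1](N(C)C)=[CH2:8]>>[H]/N=[C:9]1\[CH2:8][C:1]1(N(C)C)[O:5]C` Which has come furthest at the transition state: the new bond from the terminal methylene carbon to the imidate carbon, the new bond from the methoxy oxygen to the amino-bearing carbon, or the old bond from that oxygen to the imidate carbon?

As drawn, the reactant `[H]/N=[C:9](\[O:5]C)[C:1](N(C)C)=[CH2:8]` is a methyl imidate joined to an alkene carbon that bears a dimethylamino group and a terminal methylene group. The product `[H]/N=[C:9]1\[CH2:8][C:1]1(N(C)C)[O:5]C` is a three-membered carbon ring with the imine outside it. C9-C8 forms, C1-O5 forms and C9-O5 breaks; the methoxy group changes its carbon.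

Bond by bond, the Wiberg order (IAO basis, at B3LYP-D3(BJ)/def2-SVP) at the reactant end of the path, then at the transition state, then at the product end: C9-C8 0.01, 0.83, 0.98; C1-O5 0.01, 0.18, 0.93; C9-O5 1.04, 0.50, 0.04; C1-C8 1.77, 1.02, 0.91. C9-C8 joins the methylene carbon to the imidate carbon and closes the ring, while C1-O5 attaches the methoxy oxygen to the neighbouring carbon; in the calculation, at the transition state C9-C8, which forms, has gone through 85% of its change in bond order, the most among the bonds that form or break, and C1-O5, which forms, through 18%, the least.

The IAO charges on the labelled atoms, at B3LYP-D3(BJ)/def2-SVP, in e, again at the reactant end of the path, the transition state and the product end: C9 0.33, 0.26, 0.16; O5 -0.33, -0.49, -0.40; C1 0.08, 0.20, 0.26; C8 -0.36, -0.33, -0.33. O5 is the oxygen of the migrating methoxy group, bonded throughout to its own methyl carbon, and on the way to the transition state O5 has become more negative by 0.16 e: the largest such shift among the labelled atoms. C1 is the alkene carbon that holds the dimethylamino group and stands between the imidate carbon and the methylene group; among the labelled atoms C1 has become more positive by 0.12 e on the way to the transition state, more than any other. Taken together, the labelled atoms bear more charge, whatever its sign, at the transition state than at either end of the path. Reactant end of the path, transition state, product end: in that order, the sum of the Wiberg orders of the changing bonds that end at one atom: O5 (C1-O5 and C9-O5): 1.05, 0.68, 0.97, the transition state's the lowest of the three; C1 (C1-O5 and C1-C8): 1.78, 1.20, 1.84, the transition state's the lowest of the three.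

For the passage of the methoxy group from C9 to C1 through a ring of four reacting atoms, the computed path has a 79.8 kcal/mol barrier in electronic energy above the minimum at the reactant end of the path at ωB97M-V/def2-TZVP//B3LYP-D3(BJ)/def2-SVP in the gas phase.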